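`[H]/N=[C:7](/C[N:4]=[O:2])[NH2:9]`

I start with what is drawn. N9 sits on C7 in both reactants. C7 also carries the imine nitrogen and a methylene carbon. That methylene carbon leads on to the nitroso group, with N4 double-bonded to O2. In the hydrogen member, `[H]/N=[C:7](\[NH2:9])C[N:4]=[O:2]`, N9 bears two hydrogens. In the amino member, `[H]/N=[C:7](/C[N:4]=[O:2])[NH:9]N`, N9 bears one hydrogen and a second nitrogen. That is the one change.

Now the step, written out for the hydrogen member: `[H]/N=[C:7](/C[N:4]=[O:2])[NH2:9]>>[H]/N=[C:7]1/C[N:4]([NH2:9])[O:2]1`. I list what must happen. N9-N4 forms. C7-O2 forms. C7-N9 breaks. N4-O2 drops to a single bond. The product holds a ring of four atoms: C7, the methylene carbon, N4 and O2. So the varied group sits directly on an atom that trades one bond for another. N9 leaves C7 and ends up on N4.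

What should the extra nitrogen do? The forecaster reasoned that N9 should be the stronger nucleophile toward N4 because the adjacent lone pair would raise the attacking pair. It reasoned that the extra nitrogen would pull density away from N9. That should weaken the donation into C7 and should make C7-N9 easier to break. The forecaster expected C7 to be more electrophilic toward O2 as well. The forecaster expected the amino member to have the lower barrier and guessed a size for the gap.

Energies are given in electronic energy at ωB97M-V/def2-TZVP//B3LYP-D3(BJ)/def2-SVP in the gas phase, unless something else is named, and a barrier is counted from the minimum at the reactant end of the path. On the direction, the blind forecast that the amino member would have the lower barrier holds: the barrier in electronic energy above the minimum at the reactant end of the path at ωB97M-V/def2-TZVP//B3LYP-D3(BJ)/def2-SVP in the gas phase for the amino member, 68.7 kcal/mol, is lower than that for the hydrogen member, 77.7 kcal/mol. The blind forecast of 2.5 kcal/mol for the gap by which the amino member would lie below the other, both barriers taken in electronic energy above the minimum at the reactant end of the path at ωB97M-V/def2-TZVP//B3LYP-D3(BJ)/def2-SVP in the gas phase, came out 6.5 kcal/mol too small. In the calculation, the barrier in electronic energy above the minimum at the reactant end of the path at ωB97M-V/def2-TZVP//B3LYP-D3(BJ)/def2-SVP in the gas phase of the amino member lies 9.0 kcal/mol below that of the hydrogen member.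

Now I look inside each transition state. The bond orders are of Wiberg's kind, in the IAO basis, at B3LYP-D3(BJ)/def2-SVP. I start at N9, the atom that carries the change. Its forming bond is N9-N4. The share of its change in bond order that N9-N4 has made at the transition state of the amino member, 67%, is smaller than that at the transition state of the hydrogen member, 74%. Its breaking bond is C7-N9, written N9-C7 in the amino member. Here C7-N9 has covered 55% of the way to its product bond order at the transition state of the hydrogen member, and N9-C7 has covered 60% of the way to its product bond order at the transition state of the amino member.

The remaining forming bond is C7-O2. I set it against the other two inside each member. N9-N4 is further along than C7-O2 at the transition state of the hydrogen member, and C7-N9 is further along than C7-O2 at the transition state of the hydrogen member. At the transition state of the amino member, N9-N4 is further along than C7-O2, and N9-C7 is further along than C7-O2 at the transition state of the amino member.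

What about the set of bonds as a whole? The two members are about the same in the mean share of their change in bond order that the three forming and breaking bonds have made, the share of its change in bond order that C7-O2 has made and the synchronicity, all at the transition state. Where on the path does each saddle point sit? The transition state is central in both members. Where does the step end? The reaction energy in electronic energy between the minima at the two ends of the path at ωB97M-V/def2-TZVP//B3LYP-D3(BJ)/def2-SVP in the gas phase for the hydrogen member, 11.9 kcal/mol, is higher than that for the amino member, 9.2 kcal/mol.

One more pair of barriers remains. The hydrogen member has a barrier of 79.5 kcal/mol in electronic energy above the minimum at the reactant end of the path at B3LYP-D3(BJ)/def2-SVP in the gas phase for the hydrogen member. The amino member has a barrier of 68.6 kcal/mol in electronic energy above the minimum at the reactant end of the path at B3LYP-D3(BJ)/def2-SVP in the gas phase for the amino member.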